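The forecaster could see the drawn structures, the list of bonds that change, and the word boat for the arrangement of the reacting atoms. It had no energy, no length and no bond order to lean on.

What the drawings show is plain enough. The starting material `[CH2:9]=[CH:10][CH2:6][O:2][c:8]1[cH:5][cH:1][cH:11]c(SC)c1` is a benzene ring carrying an allyloxy group on C8 and a methylthio group elsewhere on the ring. In the labelled form, `CSc1c[c:8]([O:2][CH2:6][CH:10]=[CH2:9])[cH:5][cH:1][cH:11]1>>CSC1=C[C:8](=[O:2])[C@H:5]([CH2:9][CH:10]=[CH2:6])[CH:1]=[CH:11]1`, the allyl chain runs from O2 through C6 and C10 to the terminal carbon C9. The ring carbon C5 sits next to C8. C5-C9 forms and O2-C6 breaks. In the product `[CH2:6]=[CH:10][CH2:9][C@@H:5]1[CH:1]=[CH:11]C(SC)=C[C:8]1=[O:2]` the oxygen is a ketone oxygen, the allyl group hangs on C5, and the six-membered ring is drawn as a dienone. The atoms O2, C6, C10, C9, C5 and C8 make up the ring of six at the transition state.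

The forecaster reasoned that the ring would give up its special stabilisation in this step and that the new carbonyl group would repay only part of that cost. It therefore expected a barrier above that of an all-aliphatic shift of the same kind. The methylthio group was thought to matter only slightly, since the forecaster judged it to be too remote from C5 and C8. The forecaster argued that the boat arrangement should cost something extra over a chair, and it expected that penalty to come on top of an ordinary barrier for an aryl allyl ether. On geometry, the forecaster expected the carbon-oxygen bond to be much stretched at the saddle point, because the emerging carbonyl and the growing allyl character should favour a dissociative arrangement. It guessed that the forming carbon-carbon contact would be slightly the longer of the two. The forecaster pictured both bonds roughly midway between their two ends and so guessed a central transition state.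

Now to the computed geometry, starting with the new carbon-carbon contact. The optimised saddle point has C5-C9 at 2.29 Å at the transition state, on the way to C5-C9 at 1.56 Å at the product end of the path. The blind forecast of 2.25 Å for C5-C9 at the transition state came out 0.04 Å too short, which counts as a hit. The ether bond starts as O2-C6 at 1.42 Å at the reactant end of the path and the saddle point shows O2-C6 at 2.16 Å at the transition state. For this second distance, the forecast of 2.15 Å for O2-C6 came out 0.01 Å too short, which counts as a hit.

How far has each bond come? A word on definitions: bond orders are Wiberg bond orders in the IAO basis and charges are IAO charges, at B3LYP-D3(BJ)/def2-SVP. The calculation finds C5-C9 with a bond order of 0.33 at the transition state and O2-C6 with a bond order of 0.27. Counted as progress, C5-C9 has covered 35% of the way to its product bond order, while O2-C6 has covered 71% of the way to its product bond order. Against the forecaster's picture of both bonds roughly midway, C5-C9 falls short of that point and O2-C6 is past it. The two can also be averaged: on average the two forming and breaking bonds stand at 53% of their change in bond order. As to where the saddle point lies along the way, the blind forecast that the transition state would be central holds: the transition state is central.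

That leaves the energies, and their convention comes with them: energies are given in electronic energy at ωB97M-V/def2-TZVP//B3LYP-D3(BJ)/def2-SVP in the gas phase, unless something else is named, and a barrier is counted from the minimum at the reactant end of the path. The path computed for this step runs through the boat saddle point, though the chair is lower in energy. The product end of the path gives a reaction energy in electronic energy between the minima at the two ends of the path at ωB97M-V/def2-TZVP//B3LYP-D3(BJ)/def2-SVP in the gas phase that comes to 6.2 kcal/mol. The functional used for the geometry gives a 35.9 kcal/mol barrier in electronic energy above the minimum at the reactant end of the path at B3LYP-D3(BJ)/def2-SVP in the gas phase. The climb itself comes out as a 43.0 kcal/mol barrier in electronic energy above the minimum at the reactant end of the path at ωB97M-V/def2-TZVP//B3LYP-D3(BJ)/def2-SVP in the gas phase. Set against that number, the blind forecast of 36.0 kcal/mol for the barrier in electronic energy above the minimum at the reactant end of the path at ωB97M-V/def2-TZVP//B3LYP-D3(BJ)/def2-SVP in the gas phase came out 7.0 kcal/mol too low.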